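Every bond stays in place across this step, and the start and the end carry one drawing: `c1cnc2ccc(-c3n[n:6][n:1](-[c:9]4[c:3]([F:5])ncc[cH:7]4)[c:8]3[CH3:4])cc2c1`. On the left sits a quinoline unit, which holds, through a single carbon-carbon bond, a five-membered ring with three nitrogens in a row. N1 of that ring carries a pyridine ring through C9, and this six-membered ring holds a fluorine on C3, beside its ring nitrogen. Both energies and geometries stem from OrbMol v2, a neural network potential. We put our finger on N1-C9, the one bond about which the two rings turn against each other. The motion is the passage of two linked aromatic rings through a common plane. Of the four atoms beside the axis, C3 bears a fluorine, C7 bears a hydrogen, C8 bears a methyl group and N6 is bare. We mark H4 on the methyl group, H7 on C7 and F5 on C3.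

How far do the two rings turn at each end of the path? Which atoms face each other as they pass, and how near do they come? Does N1-C9 itself change on the way? What does the climb cost, and where does the path end?

We take the shape first, from end to end. The twist of one ring against the other moves from about 50° through 3° at the top of the barrier to about 60°. N1-C9 moves from 1.41 Å in the starting form to 1.42 Å at the top of the barrier and to 1.42 Å in the final form. The angle N6-N1-C9 keeps the value 119° from start to end. The torsion angle C8-N1-C9-C3 is 176° at the top of the barrier. Now we go to the crossing. At the top of the barrier C8 faces C7 and N6 faces C3. Where C8 passes C7, H4···H7 closes to 2.04 Å at the top of the barrier. At the top of the barrier, where N6 meets C3, N6···F5 is down to 2.56 Å.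

Now we turn to the energies. The scale is gas-phase electronic energy, from the starting minimum, if nothing else is said. On that scale the path crosses a saddle point 9.9 kcal/mol above the start in electronic energy, and beside it we write a barrier of 10.8 kcal/mol in free energy at 298 K, low modes treated after Grimme. The barrier is that of a single initial conformer. The second minimum sits 1.0 kcal/mol above the first in electronic energy, and from the top we read a barrier of 8.9 kcal/mol in electronic energy for the way back. In free energy at 298 K the end lies at 0.6 kcal/mol against the start. The potential approximates ωB97M-V in def2-TZVPD. One last line goes on the board, about the other way round. Only this passage was computed, not the one that brings C8 past C3.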